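In `COC[C@@H]1C[C@@H:3]2[N:4]=[N:5][C@@:7]1(C)[N:6]=[N:9]2>>COC[C@@H]1C[CH:3]=[N:4][N:5]=[C:7]1C.[N:9]#[N:6]`, C7-N6 and N9-C3 have to be broken, and C7-N5 and C3-N4 rise to double bonds. As drawn, from left to right, this step is a retro-Diels-Alder loss of dinitrogen from the bicyclic adduct of an azine and an alkene. The reactant `COC[C@@H]1C[C@H:3]2[N:9]=[N:6][C@:7]1(C)[N:5]=[N:4]2` is a bicycle of eight ring atoms, with C3 and C7 as its bridgeheads and three bridges of two atoms each between them. One bridge is the double-bonded nitrogen pair N4 and N5, with N4 on C3 and N5 on C7. The second is the double-bonded nitrogen pair N6 and N9, with N6 on C7 and N9 on C3. The third is a carbon pair: a methylene carbon on C3 and a methine carbon on C7. Any two of the bridges, with the bridgeheads, make a six-membered ring, so three such rings share C3 and C7. C3 carries one hydrogen, C7 carries a methyl group, and the methine carbon carries a methoxymethyl group. C3, C7 and the methine carbon are stereocentres as drawn. The bridge of N6 and N9 is the part that leaves: with both of its bonds to the bridgeheads gone, N6-N9 rises to a triple bond in dinitrogen, `N#N`. In the bridge of N4 and N5, N4-N5 drops to a single bond. The remaining molecule is `COC[C@@H]1C[CH:3]=[N:4][N:5]=[C:7]1C`, a single six-membered ring of C3, N4, N5, C7 and the two carbons of the third bridge. New in it is the azine unit, two carbon-nitrogen double bonds joined through N4-N5, with C3 now bearing its hydrogen and C7 its methyl group as doubly bonded ring carbons. The methine carbon with its methoxymethyl group is the one stereocentre left. B3LYP-D3(BJ)/def2-SVP for energies, geometries and harmonic frequencies alike, an ideal gas at 298.15 K and 1 atm; in this class one molecule passes through the saddle point, and barriers count from the reactant at its lowest located minimum. The Gibbs free energy of activation is the electronic barrier plus the changes in zero-point energy and thermal enthalpy, plus the entropy term, which is minus the temperature times the change in entropy. The barrier goes from 10.4 kcal/mol in electronic energy to 8.3 kcal/mol in free energy: by -2.1 kcal/mol. The entropy term alone comes to -0.6 kcal/mol: a single molecule keeps its translation and nearly all its rotation on the way to the saddle point. Over 214 counted reactions of the class: a median of -2.2 kcal/mol, -2.4 kcal/mol to -1.9 kcal/mol for four in five; here it lies inside that range. For a further reaction of the class: its electronic barrier less 2.2 kcal/mol, margin 0.3 kcal/mol: enough in at least four of five counted reactions. Here: 10.4 kcal/mol less 2.2 kcal/mol leaves 8.2 kcal/mol, against 8.3 kcal/mol computed: 0.1 kcal/mol apart, inside the margin.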